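The bonds to be made and broken can be read straight off `FC(F)(F)c1ccc(/[CH:7]=[CH:1]/[CH2:6][SiH3:4])cc1>>FC(F)(F)c1ccc([C@@H:7]([CH:1]=[CH2:6])[SiH3:4])cc1`: Si4-C7 forms and Si4-C6 breaks. The alkene changes place as well: C6-C1 rises to a double bond and C1-C7 drops to a single bond. The chain of C7, C1 and C6 stays whole, and the silyl group, with its three hydrogens, travels from the methylene carbon C6 to C7, the carbon that bears the ring with the trifluoromethyl group. In the product C7 carries four different groups, and C6 has become the methylene end of a vinyl group. The step drawn here, read from left to right, is a 1,3-silyl shift of an allylsilane.

For anyone planning to use this step, three things are open. How high is the barrier? How far does that number move when a different kind of energy is quoted for the same saddle point? And how far does it move when the same structures are priced by a different method?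

Before a number can mean anything, the terms have to be plain: energies are given in electronic energy at ωB97M-V/def2-TZVP//B3LYP-D3(BJ)/def2-SVP in the gas phase, unless something else is named, and a barrier is counted from the reactant at its lowest located minimum. On those terms the calculation gives a 46.8 kcal/mol barrier in electronic energy above the reactant at its lowest located minimum at ωB97M-V/def2-TZVP//B3LYP-D3(BJ)/def2-SVP in the gas phase. Zero-point energy comes in next, and the step shows a 45.8 kcal/mol barrier in electronic energy with zero-point energy above the reactant at its lowest located minimum at ωB97M-V/def2-TZVP//B3LYP-D3(BJ)/def2-SVP in the gas phase. With enthalpy the step has a 45.3 kcal/mol barrier in enthalpy above the reactant at its lowest located minimum at ωB97M-V/def2-TZVP//B3LYP-D3(BJ)/def2-SVP in the gas phase. Read as a shift on the method that produced the structures, going from electronic energy to enthalpy at B3LYP-D3(BJ)/def2-SVP in the gas phase lowers the barrier, counted from the reactant at its lowest located minimum, by 1.5 kcal/mol. Free energy comes next, with a 47.4 kcal/mol barrier in free energy (harmonic, 1 atm) above the reactant at its lowest located minimum at ωB97M-V/def2-TZVP//B3LYP-D3(BJ)/def2-SVP in the gas phase. Read the same way, going from electronic energy to free energy (harmonic, 1 atm) at B3LYP-D3(BJ)/def2-SVP in the gas phase moves the barrier, counted from the reactant at its lowest located minimum, by 0.6 kcal/mol, which counts as about the same. Then comes the treatment of the low modes, which brings a 46.7 kcal/mol barrier in free energy (low modes after Grimme, 1 atm) above the reactant at its lowest located minimum at ωB97M-V/def2-TZVP//B3LYP-D3(BJ)/def2-SVP in the gas phase. The standard state of a free energy for a dissolved species is the fixed concentration at which that species is counted, in place of a fixed pressure. Counted at that concentration, the calculation has a 47.4 kcal/mol barrier in free energy (harmonic, 1 M) above the reactant at its lowest located minimum at ωB97M-V/def2-TZVP//B3LYP-D3(BJ)/def2-SVP in the gas phase, and with the low modes after Grimme it has a 46.7 kcal/mol barrier in free energy (low modes after Grimme, 1 M) above the reactant at its lowest located minimum at ωB97M-V/def2-TZVP//B3LYP-D3(BJ)/def2-SVP in the gas phase.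

Now the second kind of choice. The structures stay where they are, and only the method that prices them is swapped. Keeping the structures of the saddle point and of the minima on both sides as B3LYP-D3(BJ)/def2-SVP gave them, the barrier in electronic energy above the reactant at its lowest located minimum in the gas phase is 47.5 kcal/mol at B3LYP-D3(BJ)/def2-SVP, 49.9 kcal/mol at B3LYP/6-31G(d), 46.9 kcal/mol at M06-2X/6-31G(d), 49.0 kcal/mol at ωB97X-D/6-311+G(d,p) and 46.8 kcal/mol at ωB97M-V/def2-TZVP. Against the method that produced the structures, in electronic energy in the gas phase, the change from B3LYP-D3(BJ)/def2-SVP to B3LYP/6-31G(d)//B3LYP-D3(BJ)/def2-SVP raises the barrier, counted from the reactant at its lowest located minimum, by 2.4 kcal/mol. For the second swap, in electronic energy in the gas phase, the change from B3LYP-D3(BJ)/def2-SVP to M06-2X/6-31G(d)//B3LYP-D3(BJ)/def2-SVP moves the barrier, counted from the reactant at its lowest located minimum, by 0.6 kcal/mol, which counts as about the same. For the third, in electronic energy in the gas phase, the change from B3LYP-D3(BJ)/def2-SVP to ωB97X-D/6-311+G(d,p)//B3LYP-D3(BJ)/def2-SVP raises the barrier, counted from the reactant at its lowest located minimum, by 1.5 kcal/mol.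

That leaves where the step leads. The structures' own method gives a reaction energy in electronic energy between the minima at the two ends of the path at B3LYP-D3(BJ)/def2-SVP in the gas phase that comes to 6.5 kcal/mol. The step has a reaction energy in electronic energy between the minima at the two ends of the path at ωB97M-V/def2-TZVP//B3LYP-D3(BJ)/def2-SVP in the gas phase that comes to 4.6 kcal/mol.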